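What could the forecaster see, and what could it not see? The forecaster reasoned from the drawn structures and the list of changing bonds, with no computed number in view. The step as drawn runs `C[C:6]1=[C:2](C)[C@@H:1](F)[C:4]1=O>>C[C:6](/[C:2](C)=[CH:1]/F)=[C:4]=O`. As drawn, from left to right, this step is an electrocyclic ring opening of a cyclobutenone to a vinylketene.

The drawing can be read with confidence. The reactant is a ring of four carbon atoms. C1 bears the fluorine, C2 and C6 each bear a methyl group and share the ring double bond, and C4 is the carbonyl carbon. C4-C1 breaks, C4-C6 rises to a double bond, C2-C1 rises to a double bond, and C6-C2 drops to a single bond. The fluorine stays on C1 and the oxygen stays on C4, in an open chain.

That settles the connectivity and nothing else. Three things still have to be known: how high the barrier is, how long C4-C1 has become at the transition state, and where that transition state sits on the path. None of them can be read off a drawing.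

What can the structures offer toward the barrier? The forecaster pictured C1 turning as the ring opens, with the fluorine moving outward. It reasoned that the lone pairs of the fluorine would then mix favourably with the breaking bond. That mixing should bring the barrier under that of the unsubstituted ring. The forecaster thought the carbonyl oxygen would help by accepting electron density during the opening. The forecaster judged the two methyl groups to be electronic spectators, and it expected them to add a slight push toward opening.

What of the breaking bond? The forecaster expected it to be stretched at the saddle point and to stay short of full cleavage. And the position of the transition state? It reasoned that an opening close to thermoneutral would place the transition state in the middle of the path. The forecaster assumed a partly broken bond and a partly developed pi system at that point.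

Now the calculation, one question at a time. Is there one barrier to ask about, or several? The path has a single stage. The transition state has a single imaginary frequency of 517i cm-1.

How high is that barrier? An energy means nothing until its terms are fixed. Energies are given in electronic energy at ωB97M-V/def2-TZVP//B3LYP-D3(BJ)/def2-SVP in the gas phase, unless something else is named, and a barrier is counted from the minimum at the reactant end of the path. The calculation arrives at a barrier in electronic energy above the minimum at the reactant end of the path at ωB97M-V/def2-TZVP//B3LYP-D3(BJ)/def2-SVP in the gas phase that comes to 29.0 kcal/mol. The blind forecast of 24.0 kcal/mol for the barrier in electronic energy above the minimum at the reactant end of the path at ωB97M-V/def2-TZVP//B3LYP-D3(BJ)/def2-SVP in the gas phase came out 5.0 kcal/mol too low.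

What separates the two ends of the path in energy? Next comes a reaction energy of 6.8 kcal/mol in electronic energy between the minima at the two ends of the path at ωB97M-V/def2-TZVP//B3LYP-D3(BJ)/def2-SVP in the gas phase. At this level the opening is further uphill than the nearly thermoneutral one the forecaster assumed.

A sceptic turns then to the geometry, and to the one bond that is lost outright. The optimised structures have C4-C1 at 1.56 Å at the reactant end of the path and C4-C1 at 2.12 Å at the transition state. The forecast of 2.10 Å for C4-C1 came out 0.02 Å too short, which counts as a hit.

A distance alone leaves open how much bonding remains, and a bond order is needed to answer that. By bond order is meant the Wiberg bond order in the IAO basis, by charge the IAO charge, at B3LYP-D3(BJ)/def2-SVP. For the breaking bond the calculation lists C4-C1 with a bond order of 0.39 at the transition state. C4-C1 has made 59% of its change in bond order. The three remaining bonds stand at C4-C6 with a bond order of 1.34, C2-C1 with a bond order of 1.33 and C6-C2 with a bond order of 1.33.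

Where on the path does all this place the saddle point? The blind forecast that the transition state would be central holds: the transition state is central.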